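`C/[CH:8]=[CH:1]/[CH2:9][Si:3](F)(F)F`

What does exchanging the methyl group on C8 for a trimethylsilyl group do to the shift of the trifluorosilyl group from C9 to C8?

The answer starts from the two drawn reactions. The methyl member is `C/[CH:8]=[CH:1]/[CH2:9][Si:3](F)(F)F>>C[C@H:8]([CH:1]=[CH2:9])[Si:3](F)(F)F`, and the trimethylsilyl member is `C[Si](C)(C)/[CH:8]=[CH:1]/[CH2:9][Si:3](F)(F)F>>C[Si](C)(C)[C@H:8]([CH:1]=[CH2:9])[Si:3](F)(F)F`. In each reactant, C8 is doubly bonded to C1, C1 is joined to C9, and C9 carries Si3 with its three fluorines. In the same step, Si3-C8 forms and Si3-C9 breaks, while C9-C1 rises to a double bond and C1-C8 drops to a single bond. Each product therefore ends in a terminal vinyl group, and the carbon that receives Si3 also keeps the group that was varied. That group is the only difference between the two reactions. It sits directly on C8, an atom that gains a bond, and in the trimethylsilyl member C8 ends up carrying two silicon atoms.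

Three questions are open. Does the barrier move, and in which direction? What happens at the transition state to each of the two bonds around Si3? And where does each member end?

Energies need a common footing: energies are given in electronic energy at ωB97M-V/def2-TZVP//B3LYP-D3(BJ)/def2-SVP in the gas phase, unless something else is named, and a barrier is counted from the reactant at its lowest located minimum. For the barrier itself, going from the methyl member to the trimethylsilyl member lowers the barrier in electronic energy above the reactant at its lowest located minimum at ωB97M-V/def2-TZVP//B3LYP-D3(BJ)/def2-SVP in the gas phase by 3.9 kcal/mol, from 47.2 kcal/mol to 43.3 kcal/mol.

Now the transition states. The varied group stands on C8. The bond to ask about next is therefore Si3-C8. The methyl member shows an Si3-C8 distance of 2.16 Å at the transition state of the methyl member, and the trimethylsilyl member shows an Si3-C8 distance of 2.19 Å at the transition state of the trimethylsilyl member.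

Then comes Si3-C9, the bond that breaks, on the carbon remote from the varied group. To judge how far each bond has changed, note that bond orders are Wiberg bond orders in the IAO basis, at B3LYP-D3(BJ)/def2-SVP. Across the two members, the two members are about the same in the Si3-C9 distance, the share of its change in bond order that Si3-C8 has made and the share of its change in bond order that Si3-C9 has made, all at the transition state.

How do the two bonds around Si3 stand against each other within each member? In the methyl case, Si3-C8 at the transition state of the methyl member, 2.16 Å, and Si3-C9, 2.16 Å, are about the same. For the silylated partner, Si3-C8 at the transition state of the trimethylsilyl member, 2.19 Å, is longer than Si3-C9, 2.15 Å. Its progress along the two bonds reads as follows in the optimised structure: at the transition state of the trimethylsilyl member, Si3-C9 is further along than Si3-C8.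

As for the place of the saddle point on the path, the transition state is central in both members.

Where does the step end? Between reactant and product, the reaction energy in electronic energy between the separate, relaxed molecules of the two sides at ωB97M-V/def2-TZVP//B3LYP-D3(BJ)/def2-SVP in the gas phase for the trimethylsilyl member, -2.3 kcal/mol, is lower than that for the methyl member, 3.8 kcal/mol.

The geometry optimisations supply barriers of their own, and a reader can set them beside the pair above: the barrier in electronic energy above the reactant at its lowest located minimum at B3LYP-D3(BJ)/def2-SVP in the gas phase for the methyl member, 47.1 kcal/mol, is higher than that for the trimethylsilyl member, 42.2 kcal/mol.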